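Which bonds between the labelled atoms have to be made and broken in `O=[C:1]=[CH:4]Cl.C1C[CH:2]=[CH:3]O1>>O=[C:1]1[C@H:4](Cl)[C@H:2]2CCO[C@@H:3]12`, and what does each reacting atom carry into the product?

The step drawn here, read from left to right, is a [2+2] cycloaddition of a ketene with an alkene to a cyclobutanone.

Two bonds have to be made: C4-C2 and C1-C3. No atom leaves, and no bond breaks outright. What gives way are two double bonds: C4-C1 drops to a single bond, and C3-C2 drops to a single bond.

One partner is the ketene `O=[C:1]=[CH:4]Cl`. Its carbon C1 stands in the middle of the chain, double-bonded to the oxygen on one side and to C4 on the other, and it carries no hydrogen. C4 carries one hydrogen and the chlorine, the only substituent on the ketene.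

The other partner is the alkene `C1C[CH:2]=[CH:3]O1`, a five-membered ring of four carbons and one oxygen. The ring holds one double bond, between C2 and C3. C3 carries one hydrogen and the ring oxygen, while C2 carries one hydrogen and a ring methylene group. A second methylene group links that one to the oxygen.

The product is `O=[C:1]1[C@H:4](Cl)[C@H:2]2CCO[C@@H:3]12`, and what is new in it is a four-membered ring of C1, C4, C2 and C3, fused to the five-membered ring through C3-C2. C1 is now a ketone carbon bonded to C3 and C4. C4 bears the chlorine and one hydrogen, and it is bonded to C2. C2, C3 and C4 are drawn as three defined stereocentres.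

Both barriers are electronic energies in the gas phase, counted from the separated molecules, on geometries from B3LYP-D3(BJ)/def2-SVP.

This step's barrier reads 16.4 kcal/mol at B3LYP-D3(BJ)/def2-SVP and 18.7 kcal/mol at B3LYP-D3(BJ)/def2-TZVP, a move by +2.3 kcal/mol.

That move has a median of +2.9 kcal/mol in its class (86 steps computed alike) and runs from +2.0 kcal/mol to +4.0 kcal/mol in eight of ten: this step lies inside that span.

For a next step of this class computed alike: add the class's median to the barrier at B3LYP-D3(BJ)/def2-SVP and allow for 1.1 kcal/mol: so near the sum came to the barrier at B3LYP-D3(BJ)/def2-TZVP in eight of ten or more of these steps.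

Held against this step: the sum, 19.3 kcal/mol, lies 0.6 kcal/mol from the barrier at B3LYP-D3(BJ)/def2-TZVP, 18.7 kcal/mol: inside the allowance.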